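Two bonds have to be made in `C[Si](C)(C)/[CH:1]=[CH:6]/[CH:8]=[CH2:3].N#C/[CH:4]=[CH:2]/Cl>>C[Si](C)(C)[C@@H:1]1[CH:6]=[CH:8][CH2:3][C@H:4](C#N)[C@H:2]1Cl`: C3-C4 and C1-C2. No bond has to be broken outright, yet the drawn structures demand a reorganisation of the rest: C6-C1 drops to a single bond, as do C3-C8 and C4-C2, and C8-C6 rises to a double bond. C1 carries the trimethylsilyl group, C4 the cyano group and C2 the chlorine, and the product closes a six-membered ring through C1, C6, C8, C3, C4 and C2. As drawn, from left to right, this step is a Diels-Alder reaction.

The saddle point and the minima on both sides were optimised at B3LYP-D3(BJ)/def2-SVP, and every other level discussed here is a single point on those geometries. At the saddle point the reacting atoms form a ring of six atoms, and the arrangement is endo, with the cyano group as reference. The discussion concerns this one saddle point. How high does it stand, and how far does that number differ from level to level?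

As a convention, here the level is B3LYP-D3(BJ)/def2-SVP in the gas phase, energies are told in electronic energy and a barrier is measured from the separated molecules, save where something else is named. The calculation assigns the step a 12.5 kcal/mol barrier at B3LYP-D3(BJ)/def2-SVP in the gas phase, in electronic energy, above the separated molecules. On the same basis set, the first single point yields a 26.1 kcal/mol barrier at B3LYP/def2-SVP//B3LYP-D3(BJ)/def2-SVP in the gas phase, in electronic energy, above the separated molecules. The next one supplies a 17.0 kcal/mol barrier at B3LYP-D3(BJ)/def2-TZVP//B3LYP-D3(BJ)/def2-SVP in the gas phase, in electronic energy, above the separated molecules. A second functional on that basis set yields a 14.6 kcal/mol barrier at PBE0-D3(BJ)/def2-TZVP//B3LYP-D3(BJ)/def2-SVP in the gas phase, in electronic energy, above the separated molecules. The remaining single point gives a 19.3 kcal/mol barrier at ωB97X-D/6-311+G(d,p)//B3LYP-D3(BJ)/def2-SVP in the gas phase, in electronic energy, above the separated molecules.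

And what separates the two sides of the step? The optimisation level itself yields a -46.7 kcal/mol reaction energy at B3LYP-D3(BJ)/def2-SVP in the gas phase, in electronic energy, between the separate, relaxed molecules of the two sides. The single points in the same sequence start with a -33.0 kcal/mol reaction energy at B3LYP/def2-SVP//B3LYP-D3(BJ)/def2-SVP in the gas phase, in electronic energy, between the separate, relaxed molecules of the two sides, and then comes a -38.4 kcal/mol reaction energy at B3LYP-D3(BJ)/def2-TZVP//B3LYP-D3(BJ)/def2-SVP in the gas phase, in electronic energy, between the separate, relaxed molecules of the two sides. The two remaining levels give a -49.1 kcal/mol reaction energy at PBE0-D3(BJ)/def2-TZVP//B3LYP-D3(BJ)/def2-SVP in the gas phase, in electronic energy, between the separate, relaxed molecules of the two sides and a -48.9 kcal/mol reaction energy at ωB97X-D/6-311+G(d,p)//B3LYP-D3(BJ)/def2-SVP in the gas phase, in electronic energy, between the separate, relaxed molecules of the two sides.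

How large, then, is each shift of the barrier against the level of the geometry? Taking the same basis set first, going from B3LYP-D3(BJ)/def2-SVP to B3LYP/def2-SVP//B3LYP-D3(BJ)/def2-SVP, in electronic energy in the gas phase, raises the barrier, counted from the separated molecules, by 13.6 kcal/mol. For the next single point, going from B3LYP-D3(BJ)/def2-SVP to B3LYP-D3(BJ)/def2-TZVP//B3LYP-D3(BJ)/def2-SVP, in electronic energy in the gas phase, raises the barrier, counted from the separated molecules, by 4.5 kcal/mol. For the second functional, going from B3LYP-D3(BJ)/def2-SVP to PBE0-D3(BJ)/def2-TZVP//B3LYP-D3(BJ)/def2-SVP, in electronic energy in the gas phase, raises the barrier, counted from the separated molecules, by 2.1 kcal/mol. Finally, going from B3LYP-D3(BJ)/def2-SVP to ωB97X-D/6-311+G(d,p)//B3LYP-D3(BJ)/def2-SVP, in electronic energy in the gas phase, raises the barrier, counted from the separated molecules, by 6.8 kcal/mol.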